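`CO[C:5](=[CH2:3])[CH-:4][N+:6]#[C:7]c1ccc(C(C)=O)cc1`

In this case the substituents of the reacting atoms can be read directly from the drawing. C5 bears a methoxy group and is bonded to C4 and to the methylene end C3, the latter by a double bond. C4 holds one hydrogen and the formal negative charge. C4 is also bonded to N6, which has the formal positive charge, and N6 is drawn triply bonded to C7. C7 in turn carries a benzene ring with an acetyl group para to it. The chain of five atoms runs from C3 through C5, C4 and N6 to C7, and its two ends, C3 and C7, are unbonded in the reactant. The step as drawn is `CO[C:5](=[CH2:3])[CH-:4][N+:6]#[C:7]c1ccc(C(C)=O)cc1>>CO[C:5]1=[CH:4][N:6]=[C:7](c2ccc(C(C)=O)cc2)[CH2:3]1`. As drawn, from left to right, this step is a 1,5-electrocyclisation of a C-vinyl nitrile ylide.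

The drawn product has a five-membered ring that contains one nitrogen. Its methoxy group and its acetyl-bearing benzene ring stay on the same carbons. One bond forms as drawn, C7-C3, and it closes that ring. C4-C5 rises to a double bond, C5-C3 drops to a single bond, and C7-N6 is drawn triple on the left and double on the right. The drawing leaves three matters open: the place of the transition state, the extent of bond change there, and the height of the barrier.

Unless something else is named, an energy here is an electronic energy at B3LYP-D3(BJ)/def2-SVP in the gas phase and a barrier is counted from the minimum at the reactant end of the path. Bond orders are Wiberg bond orders in the IAO basis. The path has a single stage.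

Where does the transition state lie on the path? 29% of the stretch of the path in which the bonds change lies before the transition state. How far has the bond change come at that point? Judged by how far the bond change has come at the transition state, 24% (under 40% early, over 60% late), the transition state is early; the per cent of the stretch says where it lies on the way, which is another measure. How high is the barrier? The climb comes out as a 12.0 kcal/mol barrier above the minimum at the reactant end of the path, in electronic energy at B3LYP-D3(BJ)/def2-SVP in the gas phase. Beside it stands a 10.8 kcal/mol barrier above the minimum at the reactant end of the path, in electronic energy at ωB97M-V/def2-TZVP//B3LYP-D3(BJ)/def2-SVP in the gas phase.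

The atoms to look at along the path are C7 and C3, whose bond closes the ring. 25% into the stretch of the path in which the bonds change, the electronic energy at B3LYP-D3(BJ)/def2-SVP in the gas phase stands at 12.0 kcal/mol above the minimum at the reactant end of the path; C7-C3 is 2.49 Å long (bond order 0.25). Where on the stretch does C7-C3 reach the midpoint of its change? C7-C3 reaches half of its change at 49% of the stretch of the path in which the bonds change. Reading C7-C3 once more, 96% into the stretch of the path in which the bonds change, the electronic energy at B3LYP-D3(BJ)/def2-SVP in the gas phase stands at 22.7 kcal/mol below the minimum at the reactant end of the path; C7-C3 is 1.68 Å long (bond order 0.94).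

The path goes on beyond the point at 96% of that stretch: the energy there is still 17.9 kcal/mol above the minimum at the product end of the path. The step comes out with a reaction energy of -40.6 kcal/mol between the minima at the two ends of the path, in electronic energy at B3LYP-D3(BJ)/def2-SVP in the gas phase.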